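`C[C:2](=[O:7])[C:6](C(F)(F)F)=[C:5]=[O:3].[CH:8]#[CH:1]>>C[c:2]1[o:7][cH:8][cH:1][c:5](=[O:3])[c:6]1C(F)(F)F`

`CC(C)C[C:6]([C:2](C)=[O:7])=[C:5]=[O:3].[CH:8]#[CH:1]>>CC(C)C[c:6]1[c:2](C)[o:7][cH:8][cH:1][c:5]1=[O:3]`

The pair shown is made of two reactions of a single class: from left to right as drawn, a [4+2] cycloaddition of an alpha-oxoketene with an alkyne to a 4H-pyran-4-one each time.

The trifluoromethyl member and the isobutyl member share one reacting framework. On the left-hand side of each stand two molecules: the alkyne with its C8-C1 triple bond, and an alpha-oxoketene in which C6 is bonded to the ketene carbon C5, with its oxygen O3, and to the acetyl carbon C2, with its oxygen O7. On the right-hand side of each stands one molecule with a six-membered ring. That ring runs from O7 through C8, C1, C5, C6 and C2 back to O7, with O3 as a carbonyl oxygen on C5. Two bonds form in both members, O7-C8 and C5-C1, and they close the ring. No link between two atoms is lost; what is gone is multiple-bond character. O7-C2 drops to a single bond, C6-C5 drops to a single bond, and the triple bond C8-C1 becomes a double bond. C2-C6 rises to a double bond. The one group that is changed is the substituent on C6: trifluoromethyl in the trifluoromethyl member, isobutyl in the isobutyl member. On both sides of each reaction that group sits directly on C6, an atom whose bonds change.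

What is compared throughout is the electronic reaction energy at B3LYP-D3(BJ)/def2-SVP; for both members the reaction energy is taken between the separate, relaxed molecules of the two sides, right-hand side less left-hand side; in the solvent model no structure is relaxed again: reactants and products stand as optimised in the gas phase; which member has the lower, that is the more negative, reaction energy is said only for differences above 1.0 kcal/mol.

In the gas phase the reaction energy of the trifluoromethyl member is -63.4 kcal/mol and that of the isobutyl member -65.8 kcal/mol; the difference comes to 2.4 kcal/mol, and the lower value belongs to the isobutyl member.

In a conductor-like polarizable continuum model of acetonitrile the trifluoromethyl member shows a reaction energy of -64.5 kcal/mol, the isobutyl member one of -64.7 kcal/mol; with a difference of 0.2 kcal/mol no lower member is named.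

The difference, the isobutyl member's reaction energy less the trifluoromethyl member's, is what a formal exchange would cost or give: the isobutyl member's reaction forwards together with the trifluoromethyl member's backwards.

Putting the conductor-like model of acetonitrile in place of the gas phase shifts the trifluoromethyl member's reaction energy by -1.1 kcal/mol and the isobutyl member's by +1.1 kcal/mol; with its sign, the difference is -2.4 kcal/mol before and -0.2 kcal/mol after the change, 2.2 kcal/mol apart.

Within the class (333 counted pairs from 229 reactions), a reaction energy shifts by 0.9 kcal/mol in the median, a difference by 0.4 kcal/mol (sizes only); eight in ten differences change by 1.1 kcal/mol at most; for the 217 pairs that can be ranked in the gas phase, the ranking in the conductor-like model of acetonitrile is the same in 196, reversed in 1 and too close to call in 20; this pair was itself counted.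

Looking ahead to the next pair of this class, take the difference as it stands in the gas phase and use that value in the conductor-like model of acetonitrile: eight pairs out of ten stay within 1.1 kcal/mol; of the 217 ranked pairs the ranking survives in 196; one reaction energy alone shifts by 0.9 kcal/mol in the median, at least double the 0.4 kcal/mol of a difference; the counts compare one setting with the other and give no verdict on the continuum model.

In this pair the difference changes by 2.2 kcal/mol, outside the rule's 1.1 kcal/mol; the ranking that can be given in the gas phase, with the isobutyl member lower, is too close to call in the conductor-like model of acetonitrile.

How often such an estimate holds was counted on some computed cases of the class; for further cases it may hold less often.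

The gas-phase reaction energies are better taken from ωB97M-V/def2-TZVP, which on the same geometries gives -56.4 kcal/mol for the trifluoromethyl member and -59.4 kcal/mol for the isobutyl member.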